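Let us put on the board what the forecaster could see, and what not. It had the two drawn structures, the list of bonds that change, and the method and medium of the calculation. It had none of the numbers that came from it.

The reactant is `[H]/N=[CH:1]\C/[CH:7]=[CH:9]/O`. C1 is the imine carbon; it carries H1 and is tied through a methylene group to C7. C7 is doubly bonded to C9, and C9 carries the hydroxyl group. The product is `[H]/N=[C:1]1\C[CH:7]1[CH2:9]O`. Set side by side, the two drawings tell us what has to change. C1-C7 forms, and with the methylene carbon between them that gives a ring of three carbons. C1-H1 breaks. C9-H1 forms. C9-C7 drops to a single bond. The carbon-nitrogen double bond is drawn in both structures, and in the product it hangs outside the small ring. The reacting atoms C1, H1, C9 and C7 make up a ring of four at the saddle point.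

Now the reasoning from the drawings alone. The forecaster reasoned that one carbon-hydrogen bond and one pi bond are traded for a new carbon-carbon bond and a new carbon-hydrogen bond. It reasoned that this count comes out roughly even, and that the small ring in the product would add a cost of its own. On the geometry, the forecaster pictured a saddle point that demands much distortion. In the forecaster's view the imine carbon would have to pyramidalise and the chain would have to bend round on itself. The hydrogen, it thought, would be shared between two carbons at an awkward angle. The forecaster argued that the hydroxyl group on C9 might make that carbon a willing taker of the hydrogen, and that the nitrogen could take up some electron density. It judged that this help would not change the verdict of a demanding step. For the ring-closing bond it expected a contact stretched well beyond a normal carbon-carbon single bond. For the breaking bond to hydrogen it expected a clear but limited stretch. Its guess for the position of the transition state was central.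

With that on the left of the board, we turn to the right.

The RGD1 data set gives the saddle point and the energies: electronic energies at B3LYP-D3/TZVP in the gas phase, each side as the set optimised it. Ours, on the set's geometries, are the bond orders (Wiberg, IAO basis) and the IAO charges, at B3LYP-D3(BJ)/def2-SVP. The set assigned the saddle point to this reaction with a trained classifier, and it reports no path followed from it at a DFT level.

We begin with the geometry of the four-atom ring. The saddle point shows C9-H1 at 1.54 Å and C1-C7 at 1.64 Å and C1-H1 at 1.32 Å at the transition state. Next we ask what the bond orders say about the same three contacts. For the ring closure the calculation gives a bond order of 0.72 for C1-C7, and for the bond that hydrogen leaves it gives a bond order of 0.51 for C1-H1. On the two forming bonds: the bond order of C9-H1 at the transition state, 0.36, is smaller than that of C1-C7, 0.72. The former double bond shows a bond order of 1.11 for C9-C7 at the transition state. Put as shares of each bond's change: C1-C7 stands at 73% of its change in bond order, C1-H1 stands at 45% of its change in bond order, and C9-H1 stands at 39% of its change in bond order. On the average: the three forming and breaking bonds have made 52% of their change in bond order on average. The calculation also gives a synchronicity of 0.80 at the transition state.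

The charges in the ring come next. The calculation puts -0.21 e on C7 at the transition state, with 0.13 e on C1. The hydrogen itself carries 0.08 e on H1.

Now the energies. The calculation gives a barrier above the reactant that comes to 87.5 kcal/mol. For the two sides it gives a reaction energy of 22.7 kcal/mol. The way back has a 64.9 kcal/mol reverse barrier above the product.

We can now go down the left of the board item by item. On the position of the saddle point: the blind forecast that the transition state would be central holds: the transition state is central. On the bond to hydrogen at C1: the blind forecast of 1.40 Å for C1-H1 at the transition state came out 0.08 Å too long, which counts as a hit. On the ring closure: the forecast of 2.05 Å for C1-C7 came out 0.41 Å too long. On the height: the blind forecast of 64.0 kcal/mol for the barrier came out 23.5 kcal/mol too low.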